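Let me start at the reactant end, where every bond stands as drawn. I write the step down: `C[S@:4](=O)C1OCCO1.C1CC1[C:9](=[O:3])[O:8][OH:1]>>C[S:4](=O)(C1OCCO1)=[O:1].C1CC1[C:9]([OH:3])=[O:8]`. The step drawn here, read from left to right, is an oxidation of a sulfoxide to a sulfone by a peracid. The barrier is computed for the neutral sulfoxide and the neutral peracid in the gas phase, so it gives no rate, and this step alone does not show how a sulfoxide compares with its sulfide.

I read the left side. The sulfoxide carries a methyl group and a five-membered ring with two oxygens in it. The peracid carries a three-membered carbon ring on its carbonyl carbon. Now the labels. S4 holds the methyl carbon, the ring carbon and one oxygen. C9 holds O3 by a double bond and O8 by a single bond. O8 holds O1, and O1 holds H1.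

Now the right side. S4 carries a second oxygen, and that oxygen is O1. So S4-O1 forms and O1-O8 breaks. H1 stands on O1 in the peracid. In the carboxylic acid on the right it stands on O3. So H1-O3 forms and O1-H1 breaks. C9-O3 drops to a single bond. O8-C9 rises to a double bond.

I have the bonds. Two things stay open: where the transition state lies, and in what order the bonds change. I fix my conventions. The level is B3LYP-D3(BJ)/def2-SVP in the gas phase, the energies are given in electronic energy and a barrier is counted from the complex of the two partners, unless something else is named. By bond order is meant the Wiberg bond order in the IAO basis.

I look at O1 and H1. 1% of the way along the stretch of the path in which the bonds change, the electronic energy at B3LYP-D3(BJ)/def2-SVP in the gas phase lies 5.3 kcal/mol above the complex of the two partners; S4-O1 measures 2.45 Å (bond order 0.08), H1-O3 measures 1.79 Å (0.09), O1-H1 measures 0.99 Å (0.76), O1-O8 measures 1.49 Å (0.88).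

Where does the transition state lie? 29% of the stretch of the path in which the bonds change lies before the transition state. I take its height next. The climb comes out as a 9.4 kcal/mol barrier in electronic energy above the complex of the two partners at B3LYP-D3(BJ)/def2-SVP in the gas phase. Recomputed on the same geometry, it comes out as a 20.5 kcal/mol barrier in electronic energy above the complex of the two partners at ωB97M-V/def2-TZVP//B3LYP-D3(BJ)/def2-SVP in the gas phase.

How far have the bonds come at the transition state? Early or late is judged here by the bond orders: on average the four forming and breaking bonds have come 20% of their way at the transition state (early under 40%, late over 60%), which makes it early; the place on the way, in per cent of the stretch, is a second measure. Of S4-O1 and O1-O8, which has come further there? At the transition state, S4-O1 is less advanced than O1-O8. And O1-H1, set beside O1-O8? O1-O8 is further along than O1-H1 at the transition state.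

Do the bonds change together or one after the other? Along the path S4-O1 lags behind O1-O8, and along the path S4-O1 changes before H1-O3. What of H1 and its two oxygens? Along the path H1-O3 and O1-H1 change together. Where does each bond reach the midpoint of its change? O1-O8 reaches half of its change at 34% of the stretch of the path in which the bonds change, and S4-O1 reaches half of its change at 55% of that stretch. Then H1-O3 reaches half of its change at 89% of that stretch, and O1-H1 reaches half of its change at 90% of that stretch. The path has a single stage.

I turn to O1-O8 and H1-O3 once more. 74% of the way along the stretch of the path in which the bonds change, the electronic energy at B3LYP-D3(BJ)/def2-SVP in the gas phase lies 3.4 kcal/mol below the complex of the two partners; S4-O1 measures 1.77 Å (bond order 0.72), H1-O3 measures 1.63 Å (0.21), O1-H1 measures 1.07 Å (0.64), O1-O8 measures 2.21 Å (0.11).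

From the point at 74% of that stretch the energy has 60.1 kcal/mol yet to fall to the minimum at the product end of the path. The calculation gives a reaction energy of -63.5 kcal/mol in electronic energy between the minima at the two ends of the path at B3LYP-D3(BJ)/def2-SVP in the gas phase. A basis as small as def2-SVP describes oxidised sulfur poorly. B3LYP-D3(BJ)/def2-SVP puts this step's reaction energy too high: on the same geometries ωB97M-V/def2-TZVP gives -75.9 kcal/mol.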